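`C=C/[CH:8]=[N+:9](/C)[O-:2].C[C:6]#[C:7]c1ccco1`

C8-C7 and O2-C6 are the two bonds to be made in `C=C/[CH:8]=[N+:9](/C)[O-:2].C[C:6]#[C:7]c1ccco1>>C=C[C@@H:8]1[N:9](C)[O:2][C:6](C)=[C:7]1c1ccco1`. C8-N9 drops to a single bond and C7-C6 drops to a double bond, while N9-O2 is drawn as a single bond on both sides. The new ring holds five atoms, C8, N9, O2, C6 and C7, with the furan ring on C7, a methyl group on C6 and a vinyl group on C8. As drawn, from left to right, this step is a 1,3-dipolar cycloaddition of a nitrone to an alkyne.

What has to be known before anyone quotes a barrier for this step? How high does the saddle point stand, in which kind of energy, and counted from which zero? Does the number stay put when the kind of energy changes, or when the starting point does? The setting, unless another is named: electronic energy, ωB97M-V/def2-TZVP//B3LYP-D3(BJ)/def2-SVP, the gas phase, with a barrier measured from the separated molecules. The bare figure for the step is a 12.1 kcal/mol barrier at ωB97M-V/def2-TZVP//B3LYP-D3(BJ)/def2-SVP in the gas phase, in electronic energy, above the separated molecules.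

Is that bare figure enough? The vibrations have to enter next. Zero-point energy gives a 13.1 kcal/mol barrier at ωB97M-V/def2-TZVP//B3LYP-D3(BJ)/def2-SVP in the gas phase, in electronic energy with zero-point energy, above the separated molecules. Enthalpy gives a 12.5 kcal/mol barrier at ωB97M-V/def2-TZVP//B3LYP-D3(BJ)/def2-SVP in the gas phase, in enthalpy, above the separated molecules.

What, then, of the free energy, the quantity a sceptic asks for when two molecules meet? The first value to set down is a 26.6 kcal/mol barrier at ωB97M-V/def2-TZVP//B3LYP-D3(BJ)/def2-SVP in the gas phase, in free energy (harmonic, 1 atm), above the separated molecules. Treating the low modes after Grimme gives a 27.1 kcal/mol barrier at ωB97M-V/def2-TZVP//B3LYP-D3(BJ)/def2-SVP in the gas phase, in free energy (low modes after Grimme, 1 atm), above the separated molecules. The standard state is the concentration at which every dissolved species is taken to stand when its free energy is quoted. With the standard state changed, the harmonic value becomes a 24.7 kcal/mol barrier at ωB97M-V/def2-TZVP//B3LYP-D3(BJ)/def2-SVP in the gas phase, in free energy (harmonic, 1 M), above the separated molecules. The value with Grimme's low modes becomes a 25.2 kcal/mol barrier at ωB97M-V/def2-TZVP//B3LYP-D3(BJ)/def2-SVP in the gas phase, in free energy (low modes after Grimme, 1 M), above the separated molecules.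

Still open is the zero of the count. The two partners can stand apart as separated molecules, or they can sit together as a complex. Starting from that complex, the calculation has a 19.7 kcal/mol barrier at ωB97M-V/def2-TZVP//B3LYP-D3(BJ)/def2-SVP in the gas phase, in electronic energy, above the complex of the two partners. Its counterpart with Grimme's low modes is a 21.2 kcal/mol barrier at ωB97M-V/def2-TZVP//B3LYP-D3(BJ)/def2-SVP in the gas phase, in free energy (low modes after Grimme, 1 atm), above the complex of the two partners.

How far apart do the two zeros lie? Counted from the complex of the two partners the barrier in electronic energy at B3LYP-D3(BJ)/def2-SVP in the gas phase is 10.5 kcal/mol higher than counted from the separated molecules. One caution: in a basis of this size each partner borrows the other's basis functions once the two are close, which lowers the complex and the transition state by a few kcal/mol against the separated molecules (basis-set superposition).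

Where does the step lead? The ring closure brings a -33.0 kcal/mol reaction energy at B3LYP-D3(BJ)/def2-SVP in the gas phase, in electronic energy, between the minima at the two ends of the path. The path also shows a -40.1 kcal/mol reaction energy at ωB97M-V/def2-TZVP//B3LYP-D3(BJ)/def2-SVP in the gas phase, in electronic energy, between the minima at the two ends of the path.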